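The methyl member: `C[C:3]([CH:8]=[CH2:9])=[CH2:7].C1CC1[CH:2]=[O:4]>>C[C:3]1=[CH:8][CH2:9][C@@H:2](C2CC2)[O:4][CH2:7]1`. The formyl member: `O=C[C:3]([CH:8]=[CH2:9])=[CH2:7].C1CC1[CH:2]=[O:4]>>O=C[C:3]1=[CH:8][CH2:9][C@H:2](C2CC2)[O:4][CH2:7]1`. One class holds both reactions shown: taken from left to right as drawn, either one is a hetero-Diels-Alder reaction of a diene with a heterodienophile.

The methyl member and the formyl member differ in one group, the one on C3: a methyl group in the methyl member, a formyl group in the formyl member. On the left-hand side of each reaction stand two molecules. One is a diene with the double bonds C3-C7 and C9-C8, joined through C8-C3. The other is an aldehyde in which C2 carries a cyclopropyl group and a double bond to O4. On the right-hand side of each reaction stands one molecule, with a six-membered ring of C3, C8, C9, C2, O4 and C7. The right-hand side has two bonds that the left-hand side lacks: C9-C2 and C7-O4 form. C9-C8, C3-C7 and C2-O4 each drop to a single bond, and C8-C3 rises to a double bond. The varied group sits on C3 on both sides, and so on an atom whose bonds change. That group is also next to C7, one end of the new bond C7-O4, and next to C8. From C9, C2 and O4 it stands further off.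

Lower means more negative or less positive, and a lower member is named only where the two differ by more than 1.0 kcal/mol; reactants and products keep their gas-phase structures, and the solvent model is applied to these in a single-point calculation; the level B3LYP-D3(BJ)/def2-SVP and electronic energy are common to the four reaction energies; for both members the reaction energy is taken between the separate, relaxed molecules of the two sides, right-hand side less left-hand side. For the reaction energy in the gas phase the calculation returns -23.6 kcal/mol for the methyl member and -26.9 kcal/mol for the formyl member; the formyl member's reaction energy is the lower of the two, by 3.3 kcal/mol. The methyl member has a reaction energy of -22.4 kcal/mol in a conductor-like polarizable continuum model of toluene, the formyl member one of -26.1 kcal/mol; the formyl member's reaction energy is the lower of the two, by 3.7 kcal/mol. Subtracting the methyl member's reaction energy from the formyl member's gives the energy of a formal exchange: the formyl member's reaction forwards, the methyl member's backwards. The step from the gas phase to the conductor-like model of toluene changes the reaction energy of the methyl member by +1.2 kcal/mol and that of the formyl member by +0.8 kcal/mol; the difference was -3.3 kcal/mol and becomes -3.7 kcal/mol: a change of 0.4 kcal/mol. For this class the count runs over 479 pairs, which draw on 470 reactions: a reaction energy shifts by 1.1 kcal/mol in the median, a difference by 0.3 kcal/mol (sizes only); eight in ten differences change by 0.7 kcal/mol at most; of 337 pairs with a lower member in the gas phase, that member is still the lower in the conductor-like model of toluene in 324, the other one in none, and the call is too close in 13; this pair was itself counted. If a further pair from the class is to be judged, the difference in the conductor-like model of toluene can be put equal to the one in the gas phase, a rule that is off by 0.7 kcal/mol or less eight times out of ten; in 324 of the 337 ranked pairs the lower member stays the same; single reaction energies are shifted at least twice as much, 1.1 kcal/mol against 0.3 kcal/mol in the median; the accuracy of the continuum model is not what these counts test. Carried over unchanged, this pair's difference would be off by 0.4 kcal/mol, within the 0.7 kcal/mol allowed; and the formyl member keeps the lower reaction energy from the gas phase to the conductor-like model of toluene.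

How often such an estimate holds was counted on some computed cases of the class; for further cases it may hold less often.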